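Which groups sit on the reacting atoms as drawn? The step is `CC[S:7]([CH2:3][CH3:5])=[N:4]S(=O)(=O)CC(=O)OC>>[CH2:5]=[CH2:3].CC[S:7][NH:4]S(=O)(=O)CC(=O)OC`.

As drawn, from left to right, this step is a syn elimination of a sulfilimine over five centres, the nitrogen taking the beta hydrogen, giving an alkene and a sulfenamide.

What does the sulfur atom carry? S7 bears two ethyl groups and a double bond to N4. C3 is the methylene carbon of one ethyl group, bonded directly to S7. C5 is the methyl carbon of that same group, with H5 among its three hydrogens. The other ethyl group carries no label.

What stands on the nitrogen? In the sulfilimine, N4 has no hydrogen. Its partner beside S7 is a sulfonyl group, whose sulfur also bears a methylene group with a methyl ester on it.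

What stands on the product side? There are two molecules. One is ethene, built from C3 and C5 and their hydrogens. The other is the sulfenamide, with an ethyl group on S7, a single bond from S7 to N4, and both H5 and the sulfonyl group on N4.

Which bonds differ between the two sides? H5 passes from C5 to N4: H5-C5 is gone and H5-N4 is new. C3-S7 is gone too. C5-C3, single in the sulfilimine, rises to a double bond.

The energies are electronic, in the gas phase; a reaction energy is the difference between the separate, relaxed molecules of the two sides; the geometries come from B3LYP-D3(BJ)/def2-SVP and stay the same at both levels.

At B3LYP-D3(BJ)/def2-SVP this step's reaction energy is 2.2 kcal/mol; at B3LYP-D3(BJ)/def2-TZVP it is 6.2 kcal/mol: a shift of +4.0 kcal/mol.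

Within the class, over 95 counted steps, the shift has its median at +3.6 kcal/mol; +2.5 kcal/mol to +4.8 kcal/mol holds eight of ten; this step is among those counted and lies inside that span.

With a further step of this class in hand, the reaction energy at B3LYP-D3(BJ)/def2-TZVP is estimated as the one at B3LYP-D3(BJ)/def2-SVP plus 3.6 kcal/mol, give or take 1.2 kcal/mol, that span's farthest reach from its median; the margin is on the shift between the two levels alone, not on how accurate either level is.

For this step the rule yields 2.2 kcal/mol plus 3.6 kcal/mol, that is 5.8 kcal/mol; at B3LYP-D3(BJ)/def2-TZVP the calculation gives 6.2 kcal/mol, 0.4 kcal/mol away, inside the margin; without the median shift the two values lie 4.0 kcal/mol apart.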